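`COC(=O)[N-:5]/[N+:9](C)=[N:1]/C.C/[CH:2]=[CH:3]\C`

Student: Which bonds have to be made and broken in this step, and how large is its barrier?

Tutor: The bonds to be made are N1-C2 and N5-C3, in `COC(=O)[N-:5]/[N+:9](C)=[N:1]/C.C/[CH:2]=[CH:3]\C>>COC(=O)[N:5]1[N:9](C)[N:1](C)[C@H:2](C)[C@@H:3]1C`. As drawn, from left to right, this step is a 1,3-dipolar cycloaddition of an azimine to an alkene. No bond is lost outright. N1-N9 drops to a single bond, and C2-C3 drops to a single bond. Look at the azimine as a chain of three nitrogen atoms, N5, N9 and N1. N5 carries the formal negative charge and the methoxycarbonyl group. N9 carries the formal positive charge and a methyl group, and N1 carries a methyl group. In the alkene, C2 and C3 share the double bond, and each bears a methyl group and a hydrogen. The product is a ring of five atoms, N5, N9, N1, C2 and C3, in which every ring bond is single. The formal charges on N5 and N9 are gone there, and C2 and C3 are stereocentres. The level is B3LYP-D3(BJ)/def2-SVP throughout, and the kind of energy is electronic; a barrier is counted from the separated molecules; no structure was relaxed in a solvent model: each such model acts on the gas-phase geometries as they are. The path computed for this step runs through the endo saddle point. For this step a barrier of 6.3 kcal/mol in the gas phase stands beside one of 8.0 kcal/mol in a conductor-like polarizable continuum model of toluene; that makes a shift of +1.7 kcal/mol. Looking at all 203 counted steps of this class, the shift of the barrier has +2.3 kcal/mol as its median and +1.0 kcal/mol to +3.5 kcal/mol as the span of eight in ten; this step is one of the counted; it lies within that span. For a further step that belongs to this class, the class's rule gives that step's barrier in the conductor-like model of toluene as the one in the gas phase plus 2.3 kcal/mol, the margin being 1.3 kcal/mol, the span's greatest distance from the median; no error of a continuum model is in that margin, only the spread of the shift; more than half of the median shift is margin here (1.3 kcal/mol of 2.3 kcal/mol): the direction carries to a further step, the size much less so. This step's barrier by the rule is 6.3 kcal/mol plus 2.3 kcal/mol, which is 8.6 kcal/mol; the barrier computed in the conductor-like model of toluene is 8.0 kcal/mol, a distance of 0.6 kcal/mol, inside the margin; had nothing been added, 1.7 kcal/mol would lie between the two.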